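`[H]/N=C(/C)C[C:5](=O)/[NH+:1]=[C-:2]/C`

Three atoms make up the ring in which everything happens here: the carbonyl carbon C5, the nitrogen N1 and the carbon C2. In the starting material `[H]/N=C(/C)C[C:5](=O)/[NH+:1]=[C-:2]/C` the acyl carbon C5 hangs on N1, which carries a hydrogen and a formal positive charge. Its neighbour C2 bears a methyl group and a formal negative charge. In the product `[H]/N=C(/C)C[C:5](=O)/[C:2](C)=[N:1]/[H]` the same acyl carbon sits on C2, and N1 is left as the nitrogen of a plain imine with its hydrogen. The rest of the chain, a methylene group and a second imine with its methyl group, is drawn the same on both sides.

Reading the two drawings against each other, the bookkeeping is short. C5-C2 forms. C5-N1 breaks. The acyl group therefore moves from one atom to the atom next door, and at some stage C5 has contact with both N1 and C2, which closes the ring of three atoms.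

That leaves the practical questions. How high is the climb for such a shift? Where on the way does the top lie? And how do the two bonds to C5 stand when the molecule gets there?

Two conventions are needed for the walk along the path. For the energies, the level is B3LYP-D3(BJ)/def2-SVP in the gas phase and the energies are given in electronic energy, unless something else is named; a barrier is counted from the minimum at the reactant end of the path. For the bonds, by bond order is meant the Wiberg bond order in the IAO basis, by charge the IAO charge.

The place to start looking is the reactant end of the stretch, with an eye on the distance from C5 to the carbon it will end up on and on the bond that still holds it to nitrogen. The calculation gives the following there: 1% into the stretch of the path in which the bonds change, the electronic energy at B3LYP-D3(BJ)/def2-SVP in the gas phase stands at 14.7 kcal/mol above the minimum at the reactant end of the path; C5-C2 is 2.27 Å long (bond order 0.07), C5-N1 is 1.44 Å long (0.95).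

Next comes the top of the profile. The things to watch are again the same two contacts of C5, one to C2 and one to N1, and the energy that goes with them. According to the calculation, 54% into that stretch the energy stands at 30.1 kcal/mol; C5-C2 is 1.76 Å long (bond order 0.54), C5-N1 is 1.54 Å long (0.73).

Is this the transition state itself? In the calculation, the transition state lies at 54% of the stretch of the path in which the bonds change, and judged by how far the bond changes have come, the transition state is central.

Which of the two bonds to the acyl carbon has come further at that point? The calculation finds that at the transition state, C5-C2 is further along than C5-N1.

Is there a resting place anywhere on the way, an intermediate with the small ring closed? By the calculation, the path runs in one stage.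

What remains is the height of the climb as a single figure. On the path's own footing the calculation gives a barrier of 30.1 kcal/mol in electronic energy above the minimum at the reactant end of the path at B3LYP-D3(BJ)/def2-SVP in the gas phase. With the energy taken again on the same geometries, the calculation gives a barrier of 29.3 kcal/mol in electronic energy above the minimum at the reactant end of the path at ωB97M-V/def2-TZVP//B3LYP-D3(BJ)/def2-SVP in the gas phase.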